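`Fc1ccc([C:4]#[N+:7][N-:2][C:1](C2CC2)=[O:5])cc1`

A: The one bond to make is C4-O5, in `Fc1ccc([C:4]#[N+:7][N-:2][C:1](C2CC2)=[O:5])cc1>>Fc1ccc(-[c:4]2[o:5][c:1](C3CC3)[n:2][n:7]2)cc1`. Nothing breaks as drawn.

B: Then what else differs between the two sides?

A: C1-O5 drops to a single bond and N2-C1 gains double-bond character. C4-N7 is drawn triple on the left and stands inside a ring on the right. The step drawn here, read from left to right, is a ring closure of an N-acyl nitrile imine to a 1,3,4-oxadiazole.

B: What sits on the reacting atoms?

A: C4 carries the fluorophenyl ring and C1 carries the cyclopropyl group. N7 has the formal plus charge and N2 the formal minus charge. The chain runs O5, C1, N2, N7, C4, so joining its two ends closes a ring. The ring of the product has five atoms.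

B: So the open questions are these. How long is C4-O5 at the saddle point, and how far has it come? What have the other three bonds done by then? And how high is the climb?

A: Take the geometry. The optimised saddle point, with a single imaginary frequency of 200i cm-1, has a C4-O5 distance of 2.31 Å at the transition state. The same pair ends at a C4-O5 distance of 1.37 Å at the product end of the path.

B: And in terms of bond order?

A: Bond orders are Wiberg bond orders in the IAO basis and charges are IAO charges, at B3LYP-D3(BJ)/def2-SVP. The saddle point has a C4-O5 bond order of 0.21 at the transition state, and C4-O5 stands at 16% of its change in bond order.

B: The other three?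

A: There the calculation has an N2-C1 bond order of 1.19, a C4-N7 bond order of 2.20 and a C1-O5 bond order of 1.61.

B: Where does that place the saddle point on the path?

A: The saddle point is early, and the path has a single stage.

B: What happens to the charges on the two atoms that bond?

A: The oxygen end shows O5 with a charge of -0.48 e at the reactant end of the path and O5 with a charge of -0.47 e at the transition state. Its partner shows C4 with a charge of 0.09 e at the reactant end of the path and C4 with a charge of 0.18 e at the transition state.

B: Now the height of the climb.

A: Unless something else is named, an energy here is an enthalpy at M06-2X/def2-TZVP on geometries from B3LYP-D3(BJ)/def2-SVP in the gas phase and a barrier is counted from the reactant at its lowest located minimum. The ring closure has a barrier of 8.1 kcal/mol in enthalpy above the reactant at its lowest located minimum at M06-2X/def2-TZVP//B3LYP-D3(BJ)/def2-SVP in the gas phase.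

B: And with a continuum around the molecule?

A: For acetonitrile, the barrier, counted from the reactant at its lowest located minimum, rises by 1.9 kcal/mol on the way from the gas phase into the SMD (solvation model based on density) continuum model of acetonitrile, at B3LYP-D3(BJ)/def2-SVP, in electronic energy.

B: Where does the step end?

A: It ends with a -35.5 kcal/mol reaction energy in enthalpy between the reactant and the product, each at its lowest located minimum at M06-2X/def2-TZVP//B3LYP-D3(BJ)/def2-SVP in the gas phase.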